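Groups first, straight off the drawing: `CC(=O)[C:9]#[N+:3][O-:6].CO[C:8]#[CH:5]>>CO[c:8]1[c:9](C(C)=O)[n:3][o:6][cH:5]1`. On the left stands the nitrile oxide `CC(=O)[C:9]#[N+:3][O-:6]`. Its carbon C9 carries an acetyl group and is triply bonded to N3, which bears the formal plus charge. O6 stands on N3 and bears the formal minus charge. So the acetyl carbonyl carbon is attached directly to the carbon end of the three-atom chain C9, N3, O6. The partner is the alkyne `[CH:5]#[C:8]OC`. The methoxy oxygen stands directly on C8, and C5, the terminal carbon, carries a lone hydrogen.

Now the other side of the arrow, `CO[c:8]1[cH:5][o:6][n:3][c:9]1C(C)=O`. This is an isoxazole, a ring of five atoms. Going round it: C8, C9, N3, O6, C5, and back to C8. Every atom of both partners is still there; nothing leaves. The acetyl group has stayed on C9, the methoxy group on C8 and the hydrogen on C5. The acetyl and methoxy groups therefore end up on neighbouring ring carbons, and the carbon with the hydrogen is bonded to the ring oxygen.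

Reading across the arrow, two new bonds have to form, C9-C8 and O6-C5. Each partner brings a triple bond, C9-N3 from one and C8-C5 from the other, and both of these are ring bonds in the product. N3-O6 is drawn as a single bond on both sides. The formal charges on N3 and O6 are gone in the product as drawn. No bond of the acetyl group or the methoxy group is among those that change.

At the saddle point the reacting atoms C8, C9, N3, O6 and C5 form a ring of five atoms. How high is that saddle point?

Energies are electronic, at B3LYP-D3(BJ)/def2-SVP; the barrier is counted from the complex of the two partners; each number in a solvent rests on single points at the gas-phase geometries and is set against the gas phase; 0.5 kcal/mol or less counts as about the same. For this step the calculation finds a barrier of 16.1 kcal/mol in the gas phase. With the conductor-like model, acetonitrile raises the barrier by 0.8 kcal/mol; toluene raises it by 0.5 kcal/mol: the second counts as about the same as in the gas phase. With SMD, acetonitrile raises the barrier by 0.9 kcal/mol; toluene raises it by 0.7 kcal/mol. Which of the two continuum models is used, the conductor-like one or SMD, moves the barrier by no more than 0.5 kcal/mol for either solvent. The charges are IAO charges. The labelled atoms are C9, N3 and O6 of the nitrile oxide and C8 and C5 of the alkyne; at them C9-C8 and O6-C5 form, and N3-O6, C9-N3 and C8-C5 change in bond order. At the transition state the labelled atoms bear 0.22 e less charge, signs aside, than at the reactant end of the path. Take 100 steps computed alike whose labelled atoms bear over 0.10 e less charge, signs aside, at the transition state: acetonitrile in the conductor-like model lowers the barrier in 31 of them, leaves it about the same in 36 and raises it in 33; this step is among the 33 with the higher barrier; in SMD acetonitrile raises this step's barrier.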